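`C/[N:7]=[CH:5]/[O:2][C:9](=O)c1ccccc1>>C[N:7]([CH:5]=[O:2])[C:9](=O)c1ccccc1`

`C/[N:7]=[CH:5]/[O:2][C:9](=O)c1cccc(C(F)(F)F)c1>>C[N:7]([CH:5]=[O:2])[C:9](=O)c1cccc(C(F)(F)F)c1`

The pair shown is made of two reactions of a single class: from left to right as drawn, a Mumm rearrangement each time.

The phenyl member and the 3-(trifluoromethyl)phenyl member share the same reacting atoms, N7, C5, O2 and C9, and in each reaction one molecule stands on the left-hand side and one on the right-hand side. On the left-hand side, the molecule is an open chain. N7 carries a methyl group and is double bonded to C5. C5 carries one hydrogen and is single bonded to O2, and O2 is single bonded to C9, a carbonyl carbon that also bears an aromatic ring. On the right-hand side, N7 is the branching point: it is bonded to the methyl group, to C5 and to C9. C5 is now a formyl carbon, with O2 as its carbonyl oxygen.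

The right-hand side has a new bond, N7-C9, and O2-C9 is lost. C5-O2 rises to a double bond, and C5-N7 drops to a single bond.

The one group that is changed is the aromatic ring: a plain phenyl ring in the phenyl member, a 3-(trifluoromethyl)phenyl ring in the other. On both sides of each reaction, this ring sits directly on C9, an atom whose bonds change. The trifluoromethyl group sits further off, on the ring, two ring bonds away from the ring carbon joined to C9.

The reaction energies compared come from the single level B3LYP-D3(BJ)/def2-SVP, for the gas phase; reaction energies are ranked with their signs, the more negative being the lower, and not ranked at 1.0 kcal/mol or less apart; either member's reaction energy is a difference between the reactant and the product, each at its lowest located minimum: right-hand side less left-hand side; reactants and products keep the structures optimised at B3LYP-D3(BJ)/def2-SVP, where their harmonic frequencies are computed as well; each free energy is that of ideal gases at 1 atm and 298.15 K.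

In electronic energy the phenyl member shows a reaction energy of -19.6 kcal/mol, the 3-(trifluoromethyl)phenyl member one of -18.2 kcal/mol: a difference of 1.4 kcal/mol, and the phenyl member lies lower.

In free energy, -18.2 kcal/mol is computed as the reaction energy of the phenyl member, -16.4 kcal/mol as that of the 3-(trifluoromethyl)phenyl member: the phenyl member is lower in reaction energy by 1.8 kcal/mol.

The 3-(trifluoromethyl)phenyl member's reaction energy less the phenyl member's equals the energy of an exchange on paper, in which the 3-(trifluoromethyl)phenyl member's reaction runs forwards and the phenyl member's backwards.

As the kind of energy changes, the phenyl member's reaction energy shifts by +1.4 kcal/mol, the 3-(trifluoromethyl)phenyl member's by +1.8 kcal/mol: the difference goes from +1.4 kcal/mol to +1.8 kcal/mol, a change of 0.4 kcal/mol.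

For 136 pairs from 109 reactions of the class, the median sizes are 1.6 kcal/mol for the shift of a reaction energy and 0.6 kcal/mol for the change of a difference; in eight pairs out of ten the change stays at 1.0 kcal/mol or less; for the 96 pairs that can be ranked in electronic energy, the ranking in free energy is the same in 91, reversed in none and too close to call in 5; that count includes this pair.

Looking ahead to the next pair of this class, estimate the difference in free energy by the one in electronic energy; eight times out of ten the two lie within 1.0 kcal/mol; the lower member stays the lower in 91 of 96 pairs that can be ranked; for a single reaction energy the median shift is 1.6 kcal/mol, two times the difference's 0.6 kcal/mol or more; agreement between the two settings is counted; the accuracy of the harmonic treatment is a separate matter.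

This pair: a change of 0.4 kcal/mol in the difference, within the 1.0 kcal/mol that covers eight pairs in ten; and the phenyl member keeps the lower reaction energy from electronic energy to free energy.

How often such an estimate holds was counted on some computed cases of the class; for further cases it may hold less often.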